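`CN[C:3](=O)[CH2:6][CH:5](N)[C:9](=O)O`

The ring in which the bonds change has four atoms at the saddle point, C3, C6, C5 and C9, and the step that passes through it is drawn as `CN[C:3](=O)[CH2:6][CH:5](N)[C:9](=O)O>>N[CH:5]=[CH2:6].CN[C:3](=O)[C:9](=O)O`. The class of this step gathers steps that start from one molecule, drawn from two public data sets and recomputed at one level, in each of which, as here, a carbon-carbon bond forms, two carbon-carbon bonds break and a carbon-carbon single bond becomes a double bond. Membership goes by the changing bonds and by which of them share an atom, not by what else the molecule bears; the largest member has 10 non-hydrogen atoms.

Start with the reactant, `CN[C:3](=O)[CH2:6][CH:5](N)[C:9](=O)O`, an amino acid on a chain of four carbons, which run C9, C5, C6, C3 along the chain. C9 is the carbon of the carboxylic acid, with its carbonyl oxygen and its hydroxyl group. Its neighbour C5 bears the amino group and one hydrogen. C6 is a methylene carbon with two hydrogens, bonded to C5 on one side and to C3 on the other. C3 is the carbonyl carbon of an amide, and the nitrogen on it bears a methyl group and one hydrogen. In this step C5-C9 breaks and C6-C3 breaks, which takes both end carbons of the chain off the middle pair. C9-C3 forms, and it joins those two end carbons directly in `CNC(=O)C(=O)O`, where the amide carbon and the acid carbon stand side by side. C5-C6 rises to a double bond in `[CH2:6]=[CH:5]N`, with the amino group on C5 and C6 as a methylene end.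

Measured from the minimum at the reactant end of the path, the two barriers share one level, B3LYP-D3(BJ)/def2-SVP in the gas phase, which also gave geometries and harmonic frequencies; in this class one molecule passes through the saddle point. Vibrations keep half a quantum each even at absolute zero: the zero-point energy; its change on the way to the saddle point goes into the barrier. This step's barrier: 77.8 kcal/mol in electronic energy, 75.1 kcal/mol with zero-point energy; the correction is -2.7 kcal/mol. Over 406 counted steps of the class: a median correction of -2.8 kcal/mol, -3.8 kcal/mol to -2.0 kcal/mol for four in five; this step's correction lies inside that range. An estimate for a further step of the class: its electronic barrier with 2.8 kcal/mol taken off, give or take 1.0 kcal/mol; at least four counted steps in five bear that out. Checked on this step itself: 75.0 kcal/mol from the rule, 75.1 kcal/mol from the calculation, a distance of 0.1 kcal/mol, inside the margin.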